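How high is the barrier for this step? The drawing comes ahead of any number.

`[Pd+:4]<-1<-2(<-[P:5](CC[P:1]1(C(C)C)C(C)C)(C(C)C)C(C)C)(<-[CH2:2]=[CH2:3]2)[c:6]1cc(ccc1)/C=N/NC(c1c(oc2ccccc2c1)=O)=O>>[Pd+:4]<-1<-23(<-[P:1](C(C)C)(CC[P:5]1(C(C)C)C(C)C)C(C)C)<-[cH]1c(/C=N/NC(=O)c4cc5c(oc4=O)cccc5)ccc[c:6]21[CH2:2][CH2:3]3`

Arrows in the drawing mark atoms through which ligands lend electrons to the metal, and arrows from neighbouring carbons stand for one side-on hold. At the start, Pd4 carries P1 and P5, the alkene carbons C2 and C3, and the aryl carbon C6. The ligands of Pd4 at the start include bis(diisopropylphosphino)ethane. Each phosphorus bears isopropyl groups, and an ethane bridge joins P1 to P5 in a chelate ring with the metal. The ring holding C6 also carries a hydrazone arm, which runs through a carbonyl group into a coumarin. As drawn, the step is an insertion of an alkene into a bond between cationic palladium and an aryl carbon. As drawn, C6-C2 forms, Pd4-C2 breaks and Pd4-C6 loosens. The source of both energies and geometries is a neural network potential named OrbMol v2. The whole bears one positive charge, and the counterion was left out. At the end, C2 sits between C6 and C3, and C3 remains attached to Pd4. At the end the ring that moved is held side-on by Pd4, through C6 and a neighbouring carbon, drawn as two arrows. At the start C6 stands across Pd4 from P1, at the end C3 from P5; forms with the ligands rearranged were left out. The alkene starts in the plane of the other ligands, so no turn from an upright form is in the barrier.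

The forecaster saw the structures, the type of step, the method and a remark on the start, but no number. The forecaster read a cationic, square-planar palladium centre whose electron-rich diphosphine crowded the coordination plane with its isopropyl groups, and it took the start to be somewhat strained, which pointed to a lower barrier from this minimum. It judged that the aryl carbon C6 migrated readily, because its pi system could keep some contact with the metal through the saddle point. It reasoned that the strong donor phosphine weakened the metal-aryl bond and helped, while the rich metal held the alkene more firmly through back-donation and hindered a little. The hydrazone arm seemed too remote to matter much electronically. For the end, it weighed a metal-aryl bond and an alkene pi bond against a new carbon-carbon sigma bond and a metal-alkyl bond, and it reckoned that contact with the arene recovered only part of the lost hold on the metal. It pictured the saddle point as early to central, with the aryl group still attached while migrating and its bond to Pd4 only slightly stretched.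

Now the calculation, with geometry ahead of the energies. C6-C2 stands at 2.07 Å at the transition state, against 2.68 Å at the start and 1.52 Å at the end. The guess for C6-C2 at the saddle, 2.00 Å, proved 0.07 Å too short. At the start Pd4-C6 is 2.07 Å, at the saddle point 2.15 Å. For Pd4-C6 in the transition structure the forecast stood at 2.10 Å, 0.05 Å too short. Pd4-C2 reads 2.30 Å in the transition state, against 2.33 Å at the start and 2.74 Å at the end. At the start C3-C2 is 1.36 Å, at the saddle point 1.42 Å, at the end 1.52 Å. At the saddle point Pd4-C3 is 2.12 Å, at the end 2.07 Å. At the start Pd4-P1 is 2.37 Å, at the transition state 2.30 Å, at the end 2.23 Å. Pd4-P5 reads 2.34 Å in the transition structure, against 2.29 Å at the start and 2.40 Å at the end.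

OrbMol v2 aims to copy ωB97M-V/def2-TZVPD; a small network taught at this level on like steps corrected the electronic energies. On to the energies. Values are gas-phase electronic energy, counted from the starting form. The step has to clear an 11.2 kcal/mol barrier. A single initial conformer underlies the barrier. The guess for the barrier, 14.0 kcal/mol, lay 2.8 kcal/mol too high. The second minimum sits 18.7 kcal/mol below the first, and that leaves a return barrier of 29.9 kcal/mol. On the end minus the start the forecaster said -13.0 kcal/mol, which is 5.7 kcal/mol too high.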